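We begin at the reactant end of the path, before any bond has started to change, with the whole step as drawn: `CC(C)(C)[C:2]1=[CH:7][C@H:1]2O[C@@H:5]1[CH:9]=[CH:8]2>>CC(C)(C)[C:2]#[CH:7].o1[cH:1][cH:8][cH:9][cH:5]1`. As drawn, from left to right, this step is a retro-Diels-Alder loss of an alkyne from a 7-oxanorbornadiene to a furan.

What do you have in front of you at this end? One molecule, `CC(C)(C)[C:2]1=[CH:7][C@H:1]2O[C@@H:5]1[CH:9]=[CH:8]2`, and it is bicyclic. Look for the two bridgehead carbons, C1 and C5. Each carries one hydrogen, and three bridges join them. One bridge is a single oxygen atom, bonded to both C1 and C5. Another is the pair C7 and C2, joined by a double bond. The remaining bridge is the pair C8 and C9, also joined by a double bond. Read the connections with care: C1 is bonded to C7 and C8, and C5 is bonded to C2 and C9.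

What stands on the reacting atoms? C2 carries the tert-butyl group and no hydrogen, and its neighbour in the ring is the bridgehead C5. C7 carries one hydrogen, and its neighbour in the ring is the bridgehead C1. C8 and C9 carry one hydrogen each. The bridging oxygen stands on C1 and on C5, so each carbon at which a bond breaks on the bridgehead side also holds that oxygen.

Which bonds change? C1-C7 breaks and C5-C2 breaks: two bonds break in the same step, and no bond forms. Those two are the only links between the pair C2 and C7 and the rest of the molecule. That pair leaves as the alkyne `[CH:7]#[C:2]C(C)(C)C`, and C2-C7 rises to a triple bond.

And what stays behind? The furan `[cH:9]1[cH:8][cH:1]o[cH:5]1`, a five-membered ring of four carbons and one oxygen. Going round it from the oxygen, you meet C1, C8, C9 and C5. Written with alternating bonds, the furan has C1-C8 and C9-C5 as its double bonds, so both gain double-bond character, and C8-C9 drops to a single bond.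

So the path runs from one molecule at its reactant end to two molecules at its product end: the alkyne with the tert-butyl group on C2, and the furan with a hydrogen on each of its four carbons.

A bond's progress is the share made of its change in Wiberg bond order from end to end of the path; the energies, electronic, in the gas phase, at B3LYP-D3(BJ)/def2-SVP, count from the minimum at the reactant end of the path. This step's barrier is 36.0 kcal/mol and its reaction energy +6.8 kcal/mol. The saddle point in numbers: C1-C7 2.09 Å (bond order 0.42) and C5-C2 2.23 Å (bond order 0.36). On the mean the two breaking bonds have come 59% of their way at the saddle point; the 90 steps of its class computed alike show a median of 60%, eight of ten between 59% and 62%: this step lies at the lower edge of that span, within a point of its end. Of these steps the half with a reaction energy of +11.2 kcal/mol or under has its saddle points at a median of 60%, the other half at 61%: within a point of each other: in this class the two halves do not part; this step is of the less uphill half. Its class beside two others computed alike, in the order of their median reaction energies; each gives that median and the median of how far the bonds have come at the saddle points: a 1,3-dipolar cycloaddition of a nitrone to an alkyne, 223 steps: -43.3 kcal/mol, 31%; a 4 pi electrocyclic ring closure of a pentadienyl cation, 43 steps: -19.5 kcal/mol, 29%; this step's class, 90 steps: +11.2 kcal/mol, 60%. Eight of ten or more of the steps of this step's class keep within 2 points of its median; allow for as much on a next step of the class.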